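Student: How high is the barrier when the substrate joins the cyclopentadiene?

Tutor: Let us read the structures before we come to any energy. The step is drawn as `[CH:2](=[CH:7]/S(=O)(=O)c1cccc(c1)F)/c1cccnc1.[CH:3]1=[CH:8][CH:5]=[CH:6]C1>>O=S(c1cc(ccc1)F)(=O)[C@H:7]1[C@@H:2](c2cccnc2)[C@@H:6]2[CH:5]=[CH:8][C@H:3]1C2`. The drawing shows a Diels-Alder reaction.

The substrate has its alkene between C7 and C2. The sulfonyl group sits on C7, and the sulfur also bears a fluorinated benzene ring. A pyridine ring sits on C2. In the cyclopentadiene, C6-C5 and C8-C3 are the double bonds, and a ring methylene joins C6 to C3.

In the product, C2-C6 and C7-C3 are new bonds. C7-C2, C6-C5 and C8-C3 each drop to a single bond, and C5-C8 becomes double. Energies and geometries were computed with OrbMol v2 (a neural network potential). The potential was built to copy ωB97M-V/def2-TZVPD. Geometries and energies both carry a correction from a small network taught on like steps at the potential's target DFT level.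

C7 and C2 carry different groups. Do C2-C6 and C7-C3 stand at equal distances at the saddle point? C7-C3 in the transition structure, 2.20 Å, is shorter than C2-C6, 2.26 Å.

A word on terms: Wiberg bond orders and charges come from GFN2-xTB. What are the bond orders of the new bonds in that structure? The computation returns a C2-C6 bond order of 0.28 in the transition structure and a C7-C3 bond order of 0.33. What of the bonds inside each reactant? The substrate's alkene shows a C7-C2 bond order of 1.48 at the saddle. The cyclopentadiene ring shows a C6-C5 bond order of 1.49, a C5-C8 bond order of 1.39 and a C8-C3 bond order of 1.46.

Which of the reactants gives up charge? The cyclopentadiene has given up electron density at the transition state, and the substrate has taken up electron density at the transition state.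

Now to your question: counting starts at the partners' complex, in gas-phase electronic energy. For this pair, the calculation gives a barrier that comes to 20.6 kcal/mol. The barrier is counted from one arrangement and conformer of the partners, and a lower one is not ruled out.

And the product side? The step comes out with a -25.2 kcal/mol reaction energy from one end of the path to the other. The sulfonyl group on the alkene lies away from the diene (exo), and the other approach is not told here.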